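The forecaster thought first of one question: which alkene of the substrate should meet the nitrile oxide? The step as drawn is `C=C([C@@H](OC(=O)C)C/C=C(/[CH:7]=[CH2:8])C)CCC=C(C)C.c1cc(ccc1F)[C:1]#[N+:2][O-:5]>>C([C@H](C/C=C(\C)[C@H:7]1[O:5][N:2]=[C:1](c2ccc(F)cc2)[CH2:8]1)OC(=O)C)(=C)CCC=C(C)C`.

Read left to right, the step is a cycloaddition of a nitrile oxide to a terminal alkene.

The forecaster had the drawings, the changing bonds, the method and the questions, but no number. In the labelled drawing, C7 and C8 are the two carbons of the vinyl group, and C1, N2 and O5 are the chain of the nitrile oxide. The bonds C8-C1 and C7-O5 form, C8-C7 falls to a single bond, and C1-N2 falls from a triple to a double bond. The product carries a five-membered ring with the fluorophenyl group on it.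

The forecaster reasoned that the other alkenes and the ester group should stay spectators. It judged that bending the dipole at C1 and N2 should be the main cost of the barrier. The forecaster reasoned that conjugation of the vinyl group with the trisubstituted alkene should make that cost slightly smaller. It assumed that losing the diene conjugation should cost only a little because C7 should keep some allyl-like stabilization. The forecaster expected dispersion and dipole contacts to bind the two partners to each other, and that binding should add to the barrier.

For the geometry, the forecaster reasoned that C8-C1 should be the shorter contact because the unhindered terminal carbon would meet the dipole carbon and would give the main orbital overlap. It reasoned that C7-O5 should be the longer contact because C7 would carry a substituent and could hold developing delocalized character, and the oxygen terminus should bond late.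

Now to the calculation.

The origin of the energies and coordinates is a neural network potential, OrbMol v2. The potential was trained to match ωB97M-V with def2-TZVPD. A small network taught on like steps at the potential's target DFT level corrected both geometries and energies.

Numbers mean gas-phase electronic energy, counted from the complex of the two partners.

This step has a barrier of 21.2 kcal/mol. The blind forecast of 14.0 kcal/mol for the barrier proved 7.2 kcal/mol too low. The whole step comes with a reaction energy of -39.0 kcal/mol between the two end minima. The barrier counts from one arrangement and conformer of the partners, and a lower one is not ruled out.

Next comes the state of the bonds in the saddle-point structure. GFN2-xTB provided the Wiberg bond orders and the charges. Among the bonds present in the reactants, the computation gives a bond order of 1.63 for C8-C7 in the transition structure, a bond order of 2.05 for C1-N2 and a bond order of 1.38 for N2-O5. The two new bonds show a bond order of 0.28 for C8-C1 and a bond order of 0.15 for C7-O5.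

Between the two molecules, the substrate has given up electron density at the transition state, and the fluorophenyl nitrile oxide has taken up electron density at the transition state.

That leaves the distances a chemist would draw on the structure. For the new carbon-carbon bond the calculation finds a C8-C1 distance of 1.50 Å at the path's end and C8-C1 measuring 2.16 Å at the saddle point. The guess of 2.24 Å for C8-C1 turned out 0.08 Å too long. The carbon-oxygen bond shows C7-O5 measuring 1.46 Å at the end of the path and C7-O5 measuring 2.37 Å in the transition state. The guess of 2.47 Å for C7-O5 lay 0.10 Å too long.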